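`C[CH:6]=[N+:8]=[N-:2].C/[N:1]=[CH:5]/CCC#N`

Five atoms, C6, N8, N2, N1 and C5, make up the ring in which the bonds change at the saddle point of `C[CH:6]=[N+:8]=[N-:2].C/[N:1]=[CH:5]/CCC#N>>C[C@@H:6]1[N:8]=[N:2][N:1](C)[C@@H:5]1CCC#N`. As drawn, from left to right, this step is a 1,3-dipolar cycloaddition of a diazo compound to an imine. The diazo compound `C[CH:6]=[N+:8]=[N-:2]` carries one hydrogen and a methyl group on C6, and C6 is doubly bonded to N8. N8 bears the formal positive charge and is doubly bonded to the terminal nitrogen N2, which bears the formal negative charge. The imine `C/[N:1]=[CH:5]/CCC#N` has its carbon-nitrogen double bond between C5 and N1. N1 carries a methyl group. C5 carries one hydrogen and a chain of two methylene groups that ends in a cyano group, and this cyano group is drawn unchanged on both sides of the reaction. Two bonds form, each joining an atom of one molecule to an atom of the other: C6-C5 links the carbon of the diazo compound to the carbon of the imine, and N2-N1 links the terminal nitrogen to the nitrogen of the imine. In the same step, C6-N8 drops to a single bond, and C5-N1 drops to a single bond. N8-N2 is drawn as a double bond on both sides of the reaction. New in the product `C[C@@H:6]1[N:8]=[N:2][N:1](C)[C@@H:5]1CCC#N` is a five-membered ring, closed by C6-C5 and N2-N1 and drawn with no formal charge on any atom. C6 now bears its methyl group, its hydrogen, N8 and C5; C5 bears its hydrogen, its chain, N1 and C6, and both carbons are drawn as stereocentres. N1 now has three single bonds, to its methyl group, to C5 and to N2. B3LYP-D3(BJ)/def2-SVP, gas phase, for energies, geometries and harmonic frequencies alike; in this class two molecules meet at the saddle point, and both barriers count from the separated molecules. Vibrations keep half a quantum each even at absolute zero: the zero-point energy; its change on the way to the saddle point goes into the barrier. In electronic energy 14.8 kcal/mol, with zero-point energy 16.6 kcal/mol: this reaction's correction comes to +1.8 kcal/mol. In the 54 reactions counted for this class the median correction is +1.7 kcal/mol, four in five from +1.2 kcal/mol to +2.1 kcal/mol. A margin of 0.5 kcal/mol around the electronic barrier plus 1.7 kcal/mol took in at least four in five of these reactions: keep it for a further reaction. Here: 16.5 kcal/mol by the sum, 16.6 kcal/mol by the calculation: 0.1 kcal/mol apart, inside the margin.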